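First thought on seeing the drawing: `CC[C:7]1=[CH:6][CH:3]=[CH:8][CH2:1][S:2]1>>CC[C:7](/[CH:6]=[CH:3]\[CH:8]=[CH2:1])=[S:2]` is a sulfur ring coming open. As drawn, from left to right, this step is a six-electron ring opening of a 2H-thiopyran, in which the bond from sulfur to the saturated ring carbon breaks, to an open-chain thiocarbonyl compound with a cis middle double bond.

Now read the ring atom by atom. Sulfur S2 sits between C1 and C7. C1 is the saturated carbon, a plain methylene in the ring, and C8 is its neighbour. C8 is double-bonded to C3, C3 is singly bonded to C6, and C6 is double-bonded to C7, the carbon that carries the ethyl group. The drawn ring has six atoms and two double bonds. On the right of the arrow the ring is gone. S2-C1 breaks. S2-C7 rises to a double bond, and C7 becomes the thiocarbonyl carbon with its ethyl group still attached. C1-C8 rises to a double bond, which leaves C1 as a methylene end. C3-C6 rises to a double bond too, and it is the middle double bond of the chain, drawn cis. C8-C3 drops to a single bond. C6-C7 drops to a single bond. No hydrogen moves: C1 keeps its two hydrogens, and C6, C3 and C8 keep one each.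

The forecaster reasoned that this opening would run uphill. It reasoned that a carbon-sulfur double bond would be weak, with poor overlap. In the forecaster's view the open thiocarbonyl compound would sit above the ring, where sulfur would keep two ordinary single bonds. The forecaster concluded that an uphill step should have a late saddle point. S2-C1 should then already be much longer than an ordinary carbon-sulfur single bond at that point. The forecaster argued that the barrier would have to carry a share of the uphill energy. It reasoned that the weak new double bond would add to the cost as well.

Now to the calculation, starting with the nature of the path. The transition state for this opening has a single imaginary frequency of 274i cm-1. The path has a single stage. The geometry of the bond that must go comes as S2-C1 measuring 1.83 Å at the reactant end of the path, then S2-C1 measuring 2.61 Å at the transition state. The forecast of 2.40 Å for S2-C1 is 0.21 Å shorter than the calculated value.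

A length speaks for one bond only, and the rest of the ring has to be looked at too. By bond order is meant the Wiberg bond order in the IAO basis, by charge the IAO charge, at B3LYP-D3(BJ)/def2-SVP. The calculation shows a bond order of 0.31 for S2-C1 at the transition state. Next to it stands a bond order of 1.55 for S2-C7. Along the carbons come a bond order of 1.57 for C1-C8, a bond order of 1.49 for C3-C6 and a bond order of 1.32 for C8-C3. Then comes a bond order of 1.31 for C6-C7. S2-C1 has covered 75% of the way to its product bond order. The blind forecast that the transition state would be late holds: the saddle point is late.

The two atoms of the breaking bond carry charges too: S2 with a charge of 0.14 e at the reactant end of the path and C1 with a charge of -0.31 e. The pair then appears as S2 with a charge of -0.06 e at the transition state and C1 with a charge of -0.21 e.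

That leaves the energy, the number a chemist planning a reaction wants to see. Unless something else is named, an energy here is a free energy (low modes after Grimme, 1 M) at ωB97M-V/def2-TZVP on geometries from B3LYP-D3(BJ)/def2-SVP in the gas phase and a barrier is counted from the minimum at the reactant end of the path. Between the ring and the open chain the calculation finds a 24.4 kcal/mol reaction energy in free energy (low modes after Grimme, 1 M) between the minima at the two ends of the path at ωB97M-V/def2-TZVP//B3LYP-D3(BJ)/def2-SVP in the gas phase.

Next comes the surrounding medium. The barrier, counted from the reactant at its lowest located minimum, moves by 0.0 kcal/mol on the way from the gas phase into the SMD (solvation model based on density) continuum model of acetonitrile, at B3LYP-D3(BJ)/def2-SVP, in electronic energy: the two values count as about the same. The barrier, counted from the reactant at its lowest located minimum, moves by 0.1 kcal/mol on the way from the gas phase into the SMD (solvation model based on density) continuum model of toluene, at B3LYP-D3(BJ)/def2-SVP, in electronic energy: the two values count as about the same.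

Then the height of the barrier, method by method. The barrier in free energy (low modes after Grimme, 1 M) above the minimum at the reactant end of the path in the gas phase, always with the saddle point and the minima on both sides as optimised at B3LYP-D3(BJ)/def2-SVP, comes to 23.9 kcal/mol at B3LYP-D3(BJ)/def2-SVP, 29.9 kcal/mol at M06-2X/6-31G(d), 29.6 kcal/mol at PBE0-D3(BJ)/def2-TZVP, 30.7 kcal/mol at ωB97X-D/def2-TZVP and 31.5 kcal/mol at ωB97M-V/def2-TZVP. The blind forecast of 33.0 kcal/mol for the barrier in free energy (low modes after Grimme, 1 M) above the minimum at the reactant end of the path at ωB97M-V/def2-TZVP//B3LYP-D3(BJ)/def2-SVP in the gas phase lies 1.5 kcal/mol over the calculated value and counts as a hit.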